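The six-membered ring of `O=[C:3]1[CH2:6][CH:1]=[C:7](F)[C@@H:8](c2ccccc2)[O:2]1` has two substituents beside its reacting atoms: a phenyl group on C8 and a fluorine on C7. C8 is bonded to the ring oxygen O2, and O2 to the carbonyl carbon C3. On the other side of C3 stands the methylene carbon C6, which is joined to C1, and C1 carries the double bond to C7.

What does the step do to this ring? The reaction as drawn is `O=[C:3]1[CH2:6][CH:1]=[C:7](F)[C@@H:8](c2ccccc2)[O:2]1>>O=[C:3]=[O:2].F/[C:7]([CH:1]=[CH2:6])=[CH:8]\c1ccccc1`.

The step drawn here, read from left to right, is a retro-hetero-Diels-Alder loss of carbon dioxide from a 3,6-dihydro-2-pyranone to a diene.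

The bonds C6-C3 and C8-O2 break. C1-C7 drops to a single bond. C6-C1 rises to a double bond, C7-C8 rises to a double bond, and O2-C3 rises to a double bond.

What should these groups do to the energy? From the structures one would expect both breaking bonds to go in one cyclic movement. The unsubstituted lactone would serve as the yardstick, and the phenyl group on C8 should lower the barrier from there. The forecaster judged the fluorine on C7 to be a small perturbation that would leave the mechanism alone. The forecaster expected the reaction to run downhill in electronic energy, since carbon dioxide should be very stable and the diene should gain from conjugation with the phenyl ring.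

How high is the climb? Unless something else is named, an energy here is an electronic energy at ωB97M-V/def2-TZVP on geometries from B3LYP-D3(BJ)/def2-SVP in the gas phase, and a barrier is counted from the reactant at its lowest located minimum. The calculation finds a barrier in electronic energy above the reactant at its lowest located minimum at ωB97M-V/def2-TZVP//B3LYP-D3(BJ)/def2-SVP in the gas phase that comes to 41.0 kcal/mol.

The blind forecast of 34.0 kcal/mol for the barrier in electronic energy above the reactant at its lowest located minimum at ωB97M-V/def2-TZVP//B3LYP-D3(BJ)/def2-SVP in the gas phase was 7.0 kcal/mol too low.

Does that figure depend on the kind of energy? Zero-point motion comes next, and with it stands a barrier in electronic energy with zero-point energy above the reactant at its lowest located minimum at ωB97M-V/def2-TZVP//B3LYP-D3(BJ)/def2-SVP in the gas phase that comes to 38.8 kcal/mol. The thermal step brings a barrier in enthalpy above the reactant at its lowest located minimum at ωB97M-V/def2-TZVP//B3LYP-D3(BJ)/def2-SVP in the gas phase that comes to 38.9 kcal/mol.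

The free energy of activation is the difference in free energy between the saddle point and the reactant, the quantity on which a rate constant depends. The harmonic treatment yields a barrier in free energy (harmonic, 1 atm) above the reactant at its lowest located minimum at ωB97M-V/def2-TZVP//B3LYP-D3(BJ)/def2-SVP in the gas phase that comes to 39.0 kcal/mol. The treatment of the low modes after Grimme brings a barrier in free energy (low modes after Grimme, 1 atm) above the reactant at its lowest located minimum at ωB97M-V/def2-TZVP//B3LYP-D3(BJ)/def2-SVP in the gas phase that comes to 38.7 kcal/mol.

One choice remains, the standard state. The harmonic treatment now comes to a barrier in free energy (harmonic, 1 M) above the reactant at its lowest located minimum at ωB97M-V/def2-TZVP//B3LYP-D3(BJ)/def2-SVP in the gas phase that comes to 39.0 kcal/mol. The Grimme treatment now stands at a barrier in free energy (low modes after Grimme, 1 M) above the reactant at its lowest located minimum at ωB97M-V/def2-TZVP//B3LYP-D3(BJ)/def2-SVP in the gas phase that comes to 38.7 kcal/mol.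

Where does the step lead? The path ends with a reaction energy of -3.9 kcal/mol in electronic energy between the minima at the two ends of the path at ωB97M-V/def2-TZVP//B3LYP-D3(BJ)/def2-SVP in the gas phase. Its ends also carry a reaction energy of -6.8 kcal/mol in electronic energy between the minima at the two ends of the path at B3LYP-D3(BJ)/def2-SVP in the gas phase. The two sides come to a reaction energy of -2.9 kcal/mol in electronic energy between the separate, relaxed molecules of the two sides at ωB97M-V/def2-TZVP//B3LYP-D3(BJ)/def2-SVP in the gas phase.

The blind forecast of -12.0 kcal/mol for the reaction energy in electronic energy between the separate, relaxed molecules of the two sides at ωB97M-V/def2-TZVP//B3LYP-D3(BJ)/def2-SVP in the gas phase was 9.1 kcal/mol too low.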